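What does the transition state look like in `c1ccc([C:5]#[N+:6][S-:9])cc1.COC[CH:8]=[CH2:2]>>COC[C@@H:8]1[S:9][N:6]=[C:5](c2ccccc2)[CH2:2]1`, and how high is the barrier?

From the structures alone, the forecaster thought that the nitrile sulfide would be a high-energy dipole, reactive in its own right. It reasoned that the alkene would be essentially unactivated, since the methoxymethyl group should donate only weakly through one saturated carbon.

Before we follow that thought further, let us read the drawing together. The step drawn here, read from left to right, is a 1,3-dipolar cycloaddition of a nitrile sulfide to an alkene. Partner A is `[S-:9][N+:6]#[C:5]c1ccccc1`, which bears C5, N6 and S9, and partner B is `[CH2:2]=[CH:8]COC`, which bears C2 and C8. In partner A, S9 sits on N6 and N6 on C5, and C5 carries the phenyl ring. N6 bears the formal positive charge and S9 the formal negative one. In partner B, C2 is the methylene end of the double bond, and C8 carries the methoxymethyl group. Two bonds form, C5-C2 and S9-C8. As drawn, C2-C8 drops to a single bond, and C5-N6 goes from a triple bond to a double bond. The product holds a five-membered ring.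

Now the forecast can go further. The forecaster expected a strongly exothermic step, with two strong sigma bonds replacing one pi bond of each partner. It reasoned that such a step should have an early transition state, with both forming bonds still long. The forecaster argued that C5-C2 should be the shorter of the two, since it joins two first-row atoms. It expected S9-C8 to be the longer, given the large sulfur atom, the longer equilibrium sulfur-carbon distance and the more substituted carbon at C8. The forecaster judged that the reactive dipole and the unactivated alkene would together set the barrier, and it guessed one value for that barrier above the complex of the two partners. Keep in mind what was expected: the barrier, the two distances and the early saddle point.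

You asked about the shape and the height, so I will take the shape and then the height. Let us turn to the calculation and go through the forming bonds one at a time. On the carbon side, the optimised saddle point has a C5-C2 distance of 2.28 Å at the transition state. The forecast of 2.20 Å for C5-C2 proved 0.08 Å too short, which counts as a hit. On the sulfur side, the same structure has an S9-C8 distance of 2.78 Å. The forecast of 2.50 Å for S9-C8 proved 0.28 Å too short. Follow the path on to the closed ring and you reach a C5-C2 distance of 1.52 Å at the product end of the path, along with an S9-C8 distance of 1.86 Å.

Distances are one measure, and bond orders are another. For those, and for the charges further on, we need a convention: bond orders are Wiberg bond orders in the IAO basis and charges are IAO charges, at B3LYP-D3(BJ)/def2-SVP. How far have the bonds come at the saddle point? The bond order of C5-C2 at the transition state, 0.27, and that of S9-C8, 0.22, are about the same. C5-C2 stands at 27% of its change in bond order at the transition state, and S9-C8 stands at 23% of its change in bond order. The two forming bonds have made 25% of their change in bond order on average, with a synchronicity of 0.93 at the transition state. The old multiple bonds of the two partners stand at C5-N6 with a bond order of 2.13 at the transition state and C2-C8 with a bond order of 1.68. The blind forecast that the transition state would be early holds: the saddle point is early. Along the path the bonds change in one stage.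

Next, look at the frontier orbitals of the two molecules. Partner A has the HOMO of partner A at -5.7 eV at B3LYP-D3(BJ)/def2-SVP and the LUMO of partner A at -1.9 eV at B3LYP-D3(BJ)/def2-SVP. Partner B has the HOMO of partner B at -7.0 eV at B3LYP-D3(BJ)/def2-SVP and the LUMO of partner B at 0.3 eV at B3LYP-D3(BJ)/def2-SVP. The gap from the HOMO of partner B to the LUMO of partner A at B3LYP-D3(BJ)/def2-SVP, 5.1 eV, is smaller than the gap from the HOMO of partner A to the LUMO of partner B at B3LYP-D3(BJ)/def2-SVP, 6.0 eV.

The charges on the atoms that meet can be compared along the way. For sulfur, the path begins with S9 with a charge of -0.11 e at the reactant end of the path and arrives at S9 with a charge of 0.02 e at the transition state. On the alkene side, the path begins with C8 with a charge of -0.13 e at the reactant end of the path and arrives at C8 with a charge of -0.14 e at the transition state.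

That leaves the height, and with it the energies. The level is ωB97M-V/def2-TZVP//B3LYP-D3(BJ)/def2-SVP in the gas phase, the energies are given in electronic energy and a barrier is counted from the complex of the two partners, unless something else is named. Over the whole step, the calculation arrives at a reaction energy of -46.6 kcal/mol at ωB97M-V/def2-TZVP//B3LYP-D3(BJ)/def2-SVP in the gas phase, in electronic energy, between the minima at the two ends of the path. Now for the barrier itself: keeping the structures of the saddle point and of the minima on both sides as B3LYP-D3(BJ)/def2-SVP gave them, the barrier in electronic energy above the complex of the two partners in the gas phase is 14.3 kcal/mol at B3LYP-D3(BJ)/def2-SVP, 16.5 kcal/mol at M06-2X/6-31G(d), 12.4 kcal/mol at PBE0-D3(BJ)/def2-TZVP, 17.4 kcal/mol at ωB97X-D/def2-TZVP and 16.1 kcal/mol at ωB97M-V/def2-TZVP. The blind forecast of 13.0 kcal/mol for the barrier in electronic energy above the complex of the two partners at ωB97M-V/def2-TZVP//B3LYP-D3(BJ)/def2-SVP in the gas phase proved 3.1 kcal/mol too low.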